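Question: what barrier does the step `CC(N)(N)[CH:5]1C[CH:6]1C.[OH2:3]>>CC(N)(N)[CH2:5]C[CH:6](C)[OH:3]` have, where does it stand among the steps of its class, and what is to be allowed for on a next one? C5 carries a carbon with two amino groups and a methyl group, and C6 carries a methyl group.

In this step a carbon-hydrogen bond forms, a carbon-oxygen bond forms, a carbon-carbon bond breaks and a hydrogen-oxygen bond breaks; the steps of its class, steps that start from two molecules, taken from a public data set and computed anew, all share this pattern of bonds between the same elements. For the class it counts which bonds change and which of them share an atom, nothing else in the molecules; no member has more than 10 non-hydrogen atoms.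

One molecule is a cyclopropane: C5, C6 and an unlabelled methylene carbon make up its three-membered ring, and C5 and C6 each carry one hydrogen. The other is water, whose oxygen O3 holds H3 and a further hydrogen. The ring bond that changes is C6-C5, between the two substituted ring carbons; it breaks, and the three-membered ring opens. Water is split across that bond: O3-H3 breaks, O3 forms a new bond to C6, and H3 forms a new bond to C5. At the saddle point C5, C6, O3 and H3 make up a ring of four atoms. The product is an open chain with a new hydroxyl group on C6, which also bears its methyl group and a hydrogen, while C5 is now a methylene carbon with the former H3 as its second hydrogen.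

Counted from the separated molecules: electronic energies, gas phase, geometries from B3LYP-D3(BJ)/def2-SVP throughout. +7.7 kcal/mol: by so much this step's barrier moves from B3LYP-D3(BJ)/def2-SVP, 60.9 kcal/mol, to ωB97M-V/def2-TZVP, 68.6 kcal/mol. Eight of ten of the 69 steps of its class computed alike show a move between +6.8 kcal/mol and +10.3 kcal/mol, with a median of +8.8 kcal/mol: this step lies inside that span. For a next step computed alike expect the barrier at ωB97M-V/def2-TZVP within 2.0 kcal/mol of its barrier at B3LYP-D3(BJ)/def2-SVP plus the class's median: the sum lay that near in eight of ten or more of the steps counted. This step's own barriers, 60.9 kcal/mol at B3LYP-D3(BJ)/def2-SVP and 68.6 kcal/mol at ωB97M-V/def2-TZVP, differ by 7.7 kcal/mol; the sum with the median, 69.7 kcal/mol, is 1.1 kcal/mol off, within the allowance. This step is itself among the 69 steps counted.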